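In the diene `FC(F)(F)/[CH:2]=[CH:8]/[CH:6]=[CH2:7]` a trifluoromethyl group sits on C2, one end of the four-carbon chain that runs through C8 and C6 to the unsubstituted methylene end C7. In the partner `O=[N+]([O-])[CH:1]=[CH2:3]` the nitro group stands on C1, and C3 is a plain methylene end. Two bonds form, C7-C3 and C2-C1, and the reacting atoms make a ring of six atoms at the endo transition state. Of the remaining bonds, C7-C6, C8-C2 and C3-C1 each drop to a single bond, while C6-C8 rises to a double bond. The product `O=[N+]([O-])[C@@H]1CCC=C[C@@H]1C(F)(F)F` is a cyclohexene that carries the nitro group and the trifluoromethyl group on neighbouring saturated carbons.

From the structures alone, the forecaster reasoned that the nitro group would make the alkene a willing partner for a diene with electron density to give. It thought that the trifluoromethyl group should pull density out of the diene, so that the usual acceleration would be blunted. The forecaster argued further that joining the two substituted carbons would bring both groups close together on the way to the saddle point, and it expected the barrier to exceed that of an unsubstituted diene. For the reaction energy, the forecaster reasoned that trading two pi bonds for two sigma bonds should release much energy. It thought that the neighbouring groups in the product would take some of that release back.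

A convention is needed for the energies: barriers are counted from the separated molecules; unless something else is named they are given in electronic energy, in the gas phase, at ωB97M-V/def2-TZVP//B3LYP-D3(BJ)/def2-SVP. For the climb to the saddle point the calculation gives a 16.8 kcal/mol barrier in electronic energy above the separated molecules at ωB97M-V/def2-TZVP//B3LYP-D3(BJ)/def2-SVP in the gas phase. On the height of this step, the blind forecast of 20.0 kcal/mol for the barrier in electronic energy above the separated molecules at ωB97M-V/def2-TZVP//B3LYP-D3(BJ)/def2-SVP in the gas phase lies 3.2 kcal/mol over the calculated value. Across the whole reaction the same treatment yields a reaction energy in electronic energy between the separate, relaxed molecules of the two sides at ωB97M-V/def2-TZVP//B3LYP-D3(BJ)/def2-SVP in the gas phase that comes to -47.8 kcal/mol. The blind forecast of -38.0 kcal/mol for the reaction energy in electronic energy between the separate, relaxed molecules of the two sides at ωB97M-V/def2-TZVP//B3LYP-D3(BJ)/def2-SVP in the gas phase lies 9.8 kcal/mol over the calculated value.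

The starting point of the count is the next thing to vary. The two molecules form a complex on the way in, and from that zero the optimised structures lead to an 18.3 kcal/mol barrier in electronic energy above the complex of the two partners at ωB97M-V/def2-TZVP//B3LYP-D3(BJ)/def2-SVP in the gas phase. At the level of the geometries themselves, counted from the complex of the two partners the barrier in electronic energy at B3LYP-D3(BJ)/def2-SVP in the gas phase is 4.0 kcal/mol higher than counted from the separated molecules. Keep basis-set superposition in mind: with a double-zeta basis, partners that sit close use each other's basis functions, so the complex and the saddle point both come out a few kcal/mol too low relative to the separated molecules.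

The level of theory comes next, with the geometries left untouched: keeping the structures of the saddle point and of the minima on both sides as B3LYP-D3(BJ)/def2-SVP gave them, the barrier in electronic energy above the separated molecules in the gas phase is 8.6 kcal/mol at B3LYP-D3(BJ)/def2-SVP, 14.5 kcal/mol at B3LYP-D3(BJ)/def2-TZVP, 13.3 kcal/mol at M06-2X/6-311+G(d,p), 13.0 kcal/mol at ωB97X-D/def2-SVP and 16.8 kcal/mol at ωB97M-V/def2-TZVP. Against the geometry's own level, going from B3LYP-D3(BJ)/def2-SVP to B3LYP-D3(BJ)/def2-TZVP//B3LYP-D3(BJ)/def2-SVP, in electronic energy in the gas phase, raises the barrier, counted from the separated molecules, by 5.9 kcal/mol. With another functional, going from B3LYP-D3(BJ)/def2-SVP to M06-2X/6-311+G(d,p)//B3LYP-D3(BJ)/def2-SVP, in electronic energy in the gas phase, raises the barrier, counted from the separated molecules, by 4.6 kcal/mol. In the small basis, going from B3LYP-D3(BJ)/def2-SVP to ωB97X-D/def2-SVP//B3LYP-D3(BJ)/def2-SVP, in electronic energy in the gas phase, raises the barrier, counted from the separated molecules, by 4.3 kcal/mol.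

The medium is varied at the end. For the polar solvent, going from the gas phase to the SMD (solvation model based on density) continuum model of acetonitrile at B3LYP-D3(BJ)/def2-SVP, in electronic energy, lowers the barrier, counted from the separated molecules, by 1.8 kcal/mol, and going from the gas phase to a conductor-like polarizable continuum model of acetonitrile at B3LYP-D3(BJ)/def2-SVP, in electronic energy, lowers the barrier, counted from the separated molecules, by 1.1 kcal/mol. For toluene, going from the gas phase to the SMD (solvation model based on density) continuum model of toluene at B3LYP-D3(BJ)/def2-SVP, in electronic energy, moves the barrier, counted from the separated molecules, by 0.3 kcal/mol, which counts as about the same, and going from the gas phase to a conductor-like polarizable continuum model of toluene at B3LYP-D3(BJ)/def2-SVP, in electronic energy, moves the barrier, counted from the separated molecules, by 0.4 kcal/mol, which counts as about the same.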